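The bonds to be made in `C=[CH2:7].N[N:6](O)[CH:5]=O>>C=[CH:7][CH:5]=O.N[NH:6]O` are C5-C7 and N6-H7, and the bonds to be broken are C7-H7 and N6-C5. The bonds that change in this step: a carbon-carbon bond forms, a hydrogen-nitrogen bond forms, a carbon-hydrogen bond breaks and a carbon-nitrogen bond breaks; the members of its class, steps that start from two molecules, drawn from a public data set and recomputed here, share this pattern. In the steps of one class the same bonds change and the same ones share an atom; the members have at most 10 non-hydrogen atoms.

What are the two molecules? One is ethene, `C=[CH2:7]`: two carbon atoms joined by a double bond, each carrying two hydrogens. C7 is one of these carbons and H7 one of its hydrogens. The other, `N[N:6](O)[CH:5]=O`, is built around N6, which carries three groups: an amino group, a hydroxy group and a formyl group whose carbon is C5.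

What sits at the reacting atoms? C7 carries H7, a second hydrogen and the double bond to the other carbon. C5 carries one hydrogen and a double bond to oxygen, besides its bond to N6. N6 bears no hydrogen as drawn.

Which atoms make up the ring at the saddle point? The reacting atoms C5, C7, H7 and N6 form a ring of four atoms there, with H7 between C7 and N6, and C5 between N6 and C7.

What is new in the products? C7 now bears C5 in the place of H7, which gives propenal, `C=[CH:7][CH:5]=O`. N6 now bears the former H7 in the place of C5, which gives `NNO`, a hydrazine with a hydroxy group on one nitrogen.

Both barriers are electronic energies in the gas phase, counted from the separated molecules, on geometries from B3LYP-D3(BJ)/def2-SVP. Between M06-2X/def2-TZVP and ωB97M-V/def2-TZVP this step's barrier moves by -0.1 kcal/mol: from 65.8 kcal/mol to 65.7 kcal/mol. Eight of ten of the 130 steps of its class computed alike show a move between -0.9 kcal/mol and +0.5 kcal/mol, with a median of 0.0 kcal/mol: this step lies inside that span. The class's median move is small, 0.0 kcal/mol, so it is the allowance that counts; what carries over to a next step computed alike is the barrier at M06-2X/def2-TZVP plus the class's median, with an allowance of 0.9 kcal/mol, as an estimate of the barrier at ωB97M-V/def2-TZVP: of the steps counted, eight of ten or more bear that out. With nothing added this step's barriers at M06-2X/def2-TZVP and at ωB97M-V/def2-TZVP lie 0.1 kcal/mol apart; with the median added the sum reads 65.8 kcal/mol and misses by 0.1 kcal/mol: within the allowance. This step is one of the 130 steps counted.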